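The question is what exchanging the methoxy group of `CO/[CH:2]=[CH:8]/[N+](=O)[O-]` for the tert-butyl group of `CC(C)(C)/[CH:2]=[CH:8]/[N+](=O)[O-]` does to the addition of `[CH2:6]=[N+:7]=[N-:4]`. In both alkenes the changed group sits on C2 and the nitro group on C8, and these two carbons are joined by the double bond. The methylene carbon C6 of the diazo molecule bonds to C8, and its terminal nitrogen N4 bonds to C2. Two bonds form, C6-C8 and N4-C2, and C8-C2 and C6-N7 each drop to a single bond. Each product holds a five-membered ring of C2, N4, N7, C6 and C8. The changed group therefore stands directly on an atom that gains a bond.

The forecaster reasoned that the methoxy group would push electrons into the alkene and make it a poorer partner for the carbon end of the dipole. It argued that the same push would help the transition state through a push-pull effect, and that the small size of the group would add almost no penalty. The forecaster thought the tert-butyl group would leave the pull of the nitro group largely intact but would get in the way of N4 at C2. The forecaster concluded that the methoxy member would have the lower barrier, and it guessed a size for the gap.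

The level is ωB97M-V/def2-TZVP//B3LYP-D3(BJ)/def2-SVP in the gas phase and the energies are given in electronic energy, unless something else is named; a barrier is counted from the separated molecules. The blind forecast that the methoxy member would have the lower barrier does not hold: the barrier in electronic energy above the separated molecules at ωB97M-V/def2-TZVP//B3LYP-D3(BJ)/def2-SVP in the gas phase for the tert-butyl member, 13.1 kcal/mol, is lower than that for the methoxy member, 16.8 kcal/mol. The calculation finds that the barrier in electronic energy above the separated molecules at ωB97M-V/def2-TZVP//B3LYP-D3(BJ)/def2-SVP in the gas phase of the methoxy member lies 3.7 kcal/mol above that of the tert-butyl member. On the size of this gap, the blind forecast of 2.0 kcal/mol for the gap by which the methoxy member would lie below the other, both barriers taken in electronic energy above the separated molecules at ωB97M-V/def2-TZVP//B3LYP-D3(BJ)/def2-SVP in the gas phase, came out 5.7 kcal/mol too large.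

Now the transition states of the two members. By bond order is meant the Wiberg bond order in the IAO basis, by charge the IAO charge, at B3LYP-D3(BJ)/def2-SVP. N4-C2 is the new bond on the carbon that bears the changed group, and C6-C8 is the new bond on its neighbour. At the transition state of the methoxy member, C6-C8 and N4-C2 are about equally far along, and C6-C8 and N4-C2 are about equally far along at the transition state of the tert-butyl member. The two members are about the same in the share of its change in bond order that C6-C8 has made, the share of its change in bond order that N4-C2 has made and the charge on C6, all at the transition state. The transition state is early in both members.

Next come the charges at the two ends of N4-C2. For the carbon that bears the changed group, the charge on C2 at the transition state of the tert-butyl member, -0.13 e, is more negative than that at the transition state of the methoxy member, 0.06 e. At the nitrogen end of the same new bond, the charge on N4 at the transition state of the tert-butyl member, -0.09 e, is more positive than that at the transition state of the methoxy member, -0.12 e.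

Where the step ends is the remaining question. For the two products, the reaction energy in electronic energy between the separate, relaxed molecules of the two sides at ωB97M-V/def2-TZVP//B3LYP-D3(BJ)/def2-SVP in the gas phase for the methoxy member, -35.1 kcal/mol, is higher than that for the tert-butyl member, -39.9 kcal/mol. The barrier in electronic energy above the separated molecules at B3LYP-D3(BJ)/def2-SVP in the gas phase for the tert-butyl member, 9.5 kcal/mol, is lower than that for the methoxy member, 13.7 kcal/mol.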